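Take the drawing as it stands, and nothing beyond it: `[c:7]1c(N(C(=O)[C@@H]2CCCN2S(=O)(c2c3c(ccc2)cccn3)=O)C[CH:6]=[CH2:4])c(C)ccc1C(F)(F)F>>c1(ccc(C)c2N(C(=O)[C@@H]3CCCN3S(c3cccc4c3nccc4)(=O)=O)C[C@@H:6]([c:7]21)[CH2:4])C(F)(F)F`

C7 carries the unpaired electron and has two ring neighbours: the carbon bearing the trifluoromethyl group and the carbon bearing the nitrogen. That nitrogen holds a carbonyl group and the allyl group, whose inner alkene carbon is C6 and whose terminal carbon is C4. A methyl group stands on the other ring carbon next to the nitrogen-bearing carbon. Setting the two sides of the drawing against each other, C6-C7 forms and C4-C6 turns into a single bond. In the product, C4 is a methylene carbon bearing the unpaired electron.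

As drawn, the step is a closure of a five-membered ring by an aryl radical onto an allyl group.

A drawing gives neither a distance nor an energy, so what has to be known? How close do C6 and C7 come at the transition state, and what has happened there to the length of C4-C6?

The optimised structure shows C6-C7 at 2.26 Å in the transition state, with C4-C6 at 1.35 Å at the saddle point. Against what are these lengths to be read? The computation shows a C4-C6 distance of 1.32 Å at the path's reactant end and C4-C6 measuring 1.48 Å at the end of the path. The forming bond has its own reference, C6-C7 measuring 1.53 Å at the path's end.

Only now can the energy be asked for. For the energies, gas-phase free energy (low modes treated after Grimme, at 298 K and 1 atm) is meant, counted from the starting minimum. The source of both geometries and energies is the neural network potential OrbMol v2. How high is the barrier to this closure? The computation yields a 7.3 kcal/mol barrier. And where does the step finish? The computed balance is a reaction energy of -23.9 kcal/mol, from start to end of the path. A single starting conformer stands behind the barrier. The potential approximates ωB97M-V in def2-TZVPD.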